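The step is drawn as `[CH3:8][OH:9].c1cncc(C[CH:7]=[O:4])c1>>[CH2:8]=[O:9].c1cncc(C[CH2:7][OH:4])c1`. On the left, C8 bears three hydrogens, H8 among them, and the hydroxyl group O9-H9. Its partner has an aldehyde group: C7 carries the doubly bonded O4, one hydrogen of its own and a methylene group, and that methylene group joins C7 to a six-membered ring with one nitrogen. The ring stands one carbon away from C7 and holds none of the atoms that change their bonds. The step drawn here, read from left to right, is an uncatalysed transfer of two hydrogens from an alcohol to a carbonyl group. Two bonds form, H8-C7 and H9-O4, and two break, H8-C8 and O9-H9. H8 passes from carbon to carbon, H9 from oxygen to oxygen. C8-O9 rises to a double bond and C7-O4 drops to a single bond. The products are `C=O` and the alcohol `OCCc1cccnc1`.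

The saddle point of this exchange and the minima on both sides were optimised at B3LYP-D3(BJ)/def2-SVP; every other level named below is a single point on those geometries. How high is the barrier at the geometry's own level, what is the reaction energy there, and how far do both numbers differ from one level to the next? What follows is electronic energy at B3LYP-D3(BJ)/def2-SVP in the gas phase, with each barrier counted from the separated molecules, wherever nothing else is named. For the step as drawn, the calculation finds a 21.1 kcal/mol barrier above the separated molecules, in electronic energy at B3LYP-D3(BJ)/def2-SVP in the gas phase. The reaction itself carries a 2.6 kcal/mol reaction energy between the separate, relaxed molecules of the two sides, in electronic energy at B3LYP-D3(BJ)/def2-SVP in the gas phase.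

The next level keeps the functional and changes the basis set. What does this single point give? For the saddle point it returns a 24.6 kcal/mol barrier above the separated molecules, in electronic energy at B3LYP-D3(BJ)/6-31G(d)//B3LYP-D3(BJ)/def2-SVP in the gas phase. The two sides of the reaction stand at a 3.2 kcal/mol reaction energy between the separate, relaxed molecules of the two sides, in electronic energy at B3LYP-D3(BJ)/6-31G(d)//B3LYP-D3(BJ)/def2-SVP in the gas phase. Set against B3LYP-D3(BJ)/def2-SVP, B3LYP-D3(BJ)/6-31G(d)//B3LYP-D3(BJ)/def2-SVP raises the barrier, counted from the separated molecules, by 3.5 kcal/mol; both barriers are in electronic energy in the gas phase.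

Two further functionals remain, each with a basis set of its own. PBE0-D3(BJ)/def2-TZVP is taken up next. The saddle point now comes with a 22.5 kcal/mol barrier above the separated molecules, in electronic energy at PBE0-D3(BJ)/def2-TZVP//B3LYP-D3(BJ)/def2-SVP in the gas phase. Between the two sides lies a 4.1 kcal/mol reaction energy between the separate, relaxed molecules of the two sides, in electronic energy at PBE0-D3(BJ)/def2-TZVP//B3LYP-D3(BJ)/def2-SVP in the gas phase. Set against B3LYP-D3(BJ)/def2-SVP, PBE0-D3(BJ)/def2-TZVP//B3LYP-D3(BJ)/def2-SVP raises the barrier, counted from the separated molecules, by 1.4 kcal/mol; both barriers are in electronic energy in the gas phase. The remaining single point uses M06-2X/6-311+G(d,p). Here the calculation places the step at a 28.9 kcal/mol barrier above the separated molecules, in electronic energy at M06-2X/6-311+G(d,p)//B3LYP-D3(BJ)/def2-SVP in the gas phase. The reaction carries a 3.1 kcal/mol reaction energy between the separate, relaxed molecules of the two sides, in electronic energy at M06-2X/6-311+G(d,p)//B3LYP-D3(BJ)/def2-SVP in the gas phase. Set against B3LYP-D3(BJ)/def2-SVP, M06-2X/6-311+G(d,p)//B3LYP-D3(BJ)/def2-SVP raises the barrier, counted from the separated molecules, by 7.8 kcal/mol; both barriers are in electronic energy in the gas phase.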